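The bonds to be broken in `Fc1cc(F)cc(-[n:3]2[n:6][n:5][c:8](-c3ccccc3)[n:7]2)c1>>Fc1cc(F)cc([N-:3][N+:7]#[C:8]c2ccccc2)c1.[N:6]#[N:5]` are C8-N5 and N3-N6, and no new bond is made between atoms that were apart. The step drawn here, read from left to right, is a loss of dinitrogen from a 2,5-disubstituted tetrazole to a nitrile imine. The reactant `Fc1cc(F)cc(-[n:3]2[n:6][n:5][c:8](-c3ccccc3)[n:7]2)c1` is a five-membered ring of four nitrogen atoms and one carbon atom. Read around the ring, the atoms run N3, N6, N5, C8, N7, and N7 is joined back to N3. The one ring carbon, C8, carries an unsubstituted phenyl group. N3 carries a phenyl ring with two fluorine atoms, each meta to the ring carbon attached to N3. The other three nitrogen atoms, N5, N6 and N7, carry no substituent. N5 and N6 are neighbours in the ring, and each of them holds one of the two bonds that break: C8-N5 ties N5 to the carbon, and N3-N6 ties N6 to the aryl-bearing nitrogen. Cutting both lifts the pair N5 and N6 out of the ring as a separate molecule, dinitrogen, `[N:6]#[N:5]`, in which N6-N5 is a triple bond. The other product, `Fc1cc(F)cc([N-:3][N+:7]#[C:8]c2ccccc2)c1`, is an open chain of the three remaining ring atoms, with N3 at one end, N7 in the middle and C8 at the other end. In this chain C8-N7 is a triple bond, N7 bears a formal positive charge, and N3 bears a formal negative charge beside its difluorophenyl group. C8 now has the phenyl group and N7 as its two neighbours. Gas phase, electronic energies, barriers from the reactant at its lowest located minimum; the geometries come from B3LYP-D3(BJ)/def2-SVP. This step's barrier reads 37.0 kcal/mol at B3LYP/def2-SVP and 37.1 kcal/mol at B3LYP-D3(BJ)/def2-SVP, a move by +0.1 kcal/mol. Over 171 steps of the class, computed alike, that change has a median of -0.1 kcal/mol; its middle eight tenths run from -0.6 kcal/mol to +0.2 kcal/mol: this step lies inside that span. A small median move, -0.1 kcal/mol: what counts on a next step of this class computed alike is the allowance, 0.5 kcal/mol around the barrier at B3LYP/def2-SVP with the median added: it held in eight of ten or more of these steps. This step's own sum, 36.9 kcal/mol, misses its barrier at B3LYP-D3(BJ)/def2-SVP by 0.2 kcal/mol: within the allowance; with nothing added the two barriers lie 0.1 kcal/mol apart; this step is itself among the 171 steps counted.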